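In `C[N+:3](=[CH2:5])[N-:7]C(=O)C(F)(F)F` the nitrogen N3 carries a methyl group and a positive formal charge and is double bonded to the methylene end C5, while its neighbour N7 carries a negative formal charge and the trifluoroacetyl group. In `COC(OC)[C:6]#[CH:8]` the internal alkyne carbon C6 carries the dimethyl acetal, and the terminal carbon C8 carries a hydrogen. Drawn in full, the step is `C[N+:3](=[CH2:5])[N-:7]C(=O)C(F)(F)F.COC(OC)[C:6]#[CH:8]>>COC(OC)[C:6]1=[CH:8][N:7](C(=O)C(F)(F)F)[N:3](C)[CH2:5]1`. As drawn, from left to right, this step is a 1,3-dipolar cycloaddition of an azomethine imine to an alkyne. The new bonds C5-C6 and N7-C8 form. C5-N3 drops to a single bond, and the triple bond C6-C8 becomes a double bond. The product holds a five-membered ring.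

The forecaster reasoned that the trifluoroacetyl group would pull the lone pair of N7 into its carbonyl. It reasoned that this would damp the nucleophilic character of N7 and raise the barrier. It expected the alkyne to pay some energy for bending at the transition state. From this the forecaster inferred a figure for the barrier. For the overall energy, the forecaster reasoned that two pi bonds would give way to two new sigma bonds. It reasoned that the charge separation of the dipole would be quenched as well. It expected the lost acyl delocalization to trim the energy released slightly. From this the forecaster inferred a figure for the reaction energy.

How high, then, does the saddle point stand? For that question, here the level is ωB97M-V/def2-TZVP//B3LYP-D3(BJ)/def2-SVP in the gas phase, energies are told in electronic energy and a barrier is measured from the separated molecules, save where something else is named. The calculation gives a 9.3 kcal/mol barrier at ωB97M-V/def2-TZVP//B3LYP-D3(BJ)/def2-SVP in the gas phase, in electronic energy, above the separated molecules. The blind forecast of 14.0 kcal/mol for the barrier in electronic energy above the separated molecules at ωB97M-V/def2-TZVP//B3LYP-D3(BJ)/def2-SVP in the gas phase proved 4.7 kcal/mol too high.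

This first number is only one way of quoting the barrier of this saddle point. Zero-point energy comes in next, with a 10.2 kcal/mol barrier at ωB97M-V/def2-TZVP//B3LYP-D3(BJ)/def2-SVP in the gas phase, in electronic energy with zero-point energy, above the separated molecules. Going from electronic energy to electronic energy with zero-point energy at B3LYP-D3(BJ)/def2-SVP in the gas phase moves the barrier, counted from the separated molecules, by 0.9 kcal/mol: the two values count as about the same. The following kind of energy yields a 9.9 kcal/mol barrier at ωB97M-V/def2-TZVP//B3LYP-D3(BJ)/def2-SVP in the gas phase, in enthalpy, above the separated molecules. Going from electronic energy to enthalpy at B3LYP-D3(BJ)/def2-SVP in the gas phase moves the barrier, counted from the separated molecules, by 0.6 kcal/mol: the two values count as about the same.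

The free energy of activation is the difference in free energy, enthalpy minus temperature times entropy, between the saddle point and its starting molecules in a stated standard state. The harmonic treatment brings a 23.3 kcal/mol barrier at ωB97M-V/def2-TZVP//B3LYP-D3(BJ)/def2-SVP in the gas phase, in free energy (harmonic, 1 atm), above the separated molecules. Going from electronic energy to free energy (harmonic, 1 atm) at B3LYP-D3(BJ)/def2-SVP in the gas phase raises the barrier, counted from the separated molecules, by 14.0 kcal/mol. The treatment of the low modes then shows a 24.4 kcal/mol barrier at ωB97M-V/def2-TZVP//B3LYP-D3(BJ)/def2-SVP in the gas phase, in free energy (low modes after Grimme, 1 atm), above the separated molecules. A change of standard state within the harmonic treatment leads to a 21.4 kcal/mol barrier at ωB97M-V/def2-TZVP//B3LYP-D3(BJ)/def2-SVP in the gas phase, in free energy (harmonic, 1 M), above the separated molecules. With both changes in place, the calculation arrives at a 22.5 kcal/mol barrier at ωB97M-V/def2-TZVP//B3LYP-D3(BJ)/def2-SVP in the gas phase, in free energy (low modes after Grimme, 1 M), above the separated molecules.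

The step leads to a -56.6 kcal/mol reaction energy at ωB97M-V/def2-TZVP//B3LYP-D3(BJ)/def2-SVP in the gas phase, in electronic energy, between the minima at the two ends of the path. The geometry method returns a -57.0 kcal/mol reaction energy at B3LYP-D3(BJ)/def2-SVP in the gas phase, in electronic energy, between the minima at the two ends of the path. The two sides show a -61.6 kcal/mol reaction energy at ωB97M-V/def2-TZVP//B3LYP-D3(BJ)/def2-SVP in the gas phase, in electronic energy, between the separate, relaxed molecules of the two sides. The blind forecast of -48.0 kcal/mol for the reaction energy in electronic energy between the separate, relaxed molecules of the two sides at ωB97M-V/def2-TZVP//B3LYP-D3(BJ)/def2-SVP in the gas phase proved 13.6 kcal/mol too high.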